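`CCC[C:3]1=[C:1](C#N)[C:7](=[O:10])[C:9](=[O:8])[O:2]1>>CCC[C:3]([C:1](C#N)=[C:7]=[O:10])=[O:2].[C-:9]#[O+:8]`

`N#C[C:1]1=[C:3](c2ccc(Cl)cc2)[O:2][C:9](=[O:8])[C:7]1=[O:10]>>N#C[C:1]([C:3](c1ccc(Cl)cc1)=[O:2])=[C:7]=[O:10].[C-:9]#[O+:8]`

Taken from left to right as drawn, each of the two reactions is a loss of carbon monoxide from a furan-2,3-dione to an alpha-oxoketene.

The single change between the two reactions is the group on C3: the propyl member carries a propyl group there, the 4-chlorophenyl member a 4-chlorophenyl group. Each left-hand side is one molecule with a five-membered ring. In that ring, C3 is joined to C1 by a double bond and to the ring oxygen O2; C1, which bears a cyano group, is joined to the carbonyl carbon C7, C7 to the carbonyl carbon C9, and C9 back to O2. Each right-hand side is two molecules: an open-chain ketene, and carbon monoxide, which holds C9 and O8. In both reactions two bonds break, O2-C9 and C9-C7, and the ring is gone. O2-C3 rises to a double bond, the ketone group of the product. C7-C1 rises to a double bond, which makes C1, C7 and O10 the ketene unit. C1-C3 drops to a single bond. C9-O8, drawn double on the left-hand side, is the triple bond of carbon monoxide on the right-hand side. The changed group stands on C3 on both sides, and C3 is an atom whose bonds change: a ring carbon on the left-hand side, the ketone carbon on the right-hand side. O2, an end of O2-C9, is next to C3; C9 and C7 are further off.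

The structures of reactants and products were optimised once, at B3LYP-D3(BJ)/def2-SVP, and their harmonic frequencies come from that level too; lower means more negative or less positive, and a lower member is named only where the two differ by more than 1.0 kcal/mol; a reaction energy is, for both members, the difference between the separate, relaxed molecules of the two sides, left-hand side subtracted from right-hand side; only the kind of energy changes; level and medium stay B3LYP-D3(BJ)/def2-SVP and the gas phase; in the free energies the temperature is 298.15 K and each molecule is an ideal gas at 1 atm; one molecule ends as two in both reactions: translation and rotation are gained at the cost of vibration, a gain of entropy that the free energy counts and the electronic energy does not.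

In electronic energy the propyl member shows a reaction energy of 23.2 kcal/mol, the 4-chlorophenyl member one of 27.0 kcal/mol: a difference of 3.8 kcal/mol, and the propyl member lies lower.

The reaction energies in free energy are 7.8 kcal/mol (the propyl member) and 11.0 kcal/mol (the 4-chlorophenyl member); the propyl member's reaction energy is the lower of the two, by 3.2 kcal/mol.

Run the 4-chlorophenyl member's reaction forwards and the propyl member's backwards, on paper: the energy of that exchange is the 4-chlorophenyl member's reaction energy less the propyl member's.

From electronic energy to free energy, -15.4 kcal/mol is the shift of the propyl member's reaction energy and -16.0 kcal/mol that of the 4-chlorophenyl member's; the difference was +3.8 kcal/mol and becomes +3.2 kcal/mol: a change of 0.6 kcal/mol.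

The count for this class covers 387 pairs built from 281 reactions: the median shift of a reaction energy is 15.7 kcal/mol in size, the median change of a difference 0.3 kcal/mol; eight in ten differences change by 0.6 kcal/mol or less; 227 pairs can be ranked in electronic energy, and in free energy the ranking is unchanged in 219, reversed in none and lost, as too close, in 8; the pairs counted for the class include this pair.

In the case of one more pair from this class, the difference in free energy can be put equal to the one in electronic energy, a rule that is off by 0.6 kcal/mol or less eight times out of ten; in 219 of the 227 ranked pairs the lower member stays the same; a difference changes by 0.3 kcal/mol in the median, a reaction energy on its own shifts by 15.7 kcal/mol: at least twice as much; the counts compare one setting with the other and give no verdict on the harmonic treatment.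

This pair's own difference changes by 0.6 kcal/mol between the two settings, within the rule's 0.6 kcal/mol; in electronic energy as in free energy, the lower reaction energy belongs to the propyl member.

How often such an estimate holds was counted on some computed cases of the class; for further cases it may hold less often.

The electronic reaction energies are better taken from ωB97M-V/def2-TZVP, which on the same geometries gives +15.4 kcal/mol for the propyl member and +17.1 kcal/mol for the 4-chlorophenyl member.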